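In the reaction `CCC(=O)[C:1]1=[CH:2][CH:6]=[CH:8][C@:5]1(C)[CH:9]=O>>CCC(=O)[C:1]1=[C:5](C)[C@@H:8]([CH:9]=O)[CH:6]=[CH:2]1`, the reactant's ring atom C5 bears a methyl group and a formyl group, whose carbon is C9, and it has no hydrogen. Its ring neighbour C1 bears a propanoyl group, attached through the carbonyl carbon of that group. Its other ring neighbour, C8, bears a hydrogen, as do C2 and C6. Both molecules hold a five-membered carbon ring. In the reactant the ring runs from C1 through C2, C6 and C8 to C5, with one double bond between C1 and C2 and a second between C6 and C8, and C5 is the one ring atom with four single bonds, a stereocentre as drawn. In the product the methyl group still stands on C5, the propanoyl group still stands on C1, and the formyl group stands on C8 beside that atom's hydrogen. C8 is now the ring atom with four single bonds, and the stereocentre as drawn.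

As drawn, from left to right, this step is a [1,5]-sigmatropic shift of an acyl group around a cyclopentadiene ring.

The atom that changes its partner is C9. The bond C9-C5 breaks and the new bond C9-C8 forms; C5 and C8 are joined in the ring, so the formyl group passes to the adjacent ring atom. The group stays intact: C9 carries its hydrogen and its oxygen on both sides of the arrow. Inside the ring, four bonds change in the same step. C5-C1 rises to a double bond and C6-C2 rises to a double bond, and C8-C6 drops to a single bond and C2-C1 drops to a single bond. The methyl group and the propanoyl group change no bond of their own to the ring, but their surroundings differ between the two structures. C5, which bears the methyl group, goes from an atom with four single bonds to a member of a double bond, with C1 as its partner. C1 stands in a double bond on both sides of the arrow, to C2 in the reactant and to C5 in the product. The conjugated diene runs C1, C2, C6, C8 in the reactant and C5, C1, C2, C6 in the product, so the carbon bearing the propanoyl group is an end of the diene on the left and an inner atom of it on the right. No hydrogen changes its atom.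

How far a bond has come means the share that it has made of its change in Wiberg bond order between the path's two ends; energies are electronic, at B3LYP-D3(BJ)/def2-SVP, in the gas phase, counted from the minimum at the reactant end of the path. The step has a barrier of 14.7 kcal/mol and a reaction energy of +1.2 kcal/mol. At the saddle point C9-C8 measures 1.89 Å (bond order 0.44) and C9-C5 measures 1.90 Å (bond order 0.41).

At the saddle point the two forming and breaking bonds have come 51% of their way on the mean; its class, 97 steps computed alike, has a median of 50%, with eight of ten from 48% to 52%: this step lies at the upper edge of that span, within a point of its end. Halved at the median of their reaction energies, -1.7 kcal/mol, these steps show a median of 49% at the saddle points of the half with the lower reaction energies and of 50% in the other half: within a point of each other: in this class the two halves do not part; this step is of the half with the higher reaction energies. Three classes computed alike, in the order of their median reaction energies, each with that median and with the median of how far the bonds have come at its saddle points: a diimide reduction of an alkyne, 68 steps: -89.5 kcal/mol, 15%; a ring closure of an alpha-diazoimine to a 1,2,3-triazole, 69 steps: -21.5 kcal/mol, 20%; this step's class, 97 steps: -1.7 kcal/mol, 50%. Eight of ten or more of the steps of this step's class keep within 2 points of its median; allow for as much on a next step of the class.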